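Two bonds are at stake in `C/[C:3]([CH3:6])=[CH:2]/[N-:9][N+:7]#[C:1]c1cccnc1>>C[C:3](=[CH2:6])/[CH:2]=[N:9]\[N:7]=[CH:1]\c1cccnc1`: H6-C6 has to break and H6-C1 has to form. H6 leaves the methyl carbon C6 on C3 and ends on C1, the carbon that carries the pyridine ring. Along the chain between them, C6-C3 rises to a double bond, C2-N9 rises to a double bond, C3-C2 drops to a single bond and C1-N7 drops from a triple to a double bond. As drawn, from left to right, this step is a [1,6] shift of hydrogen from a methyl group, cis to the dipole on the far carbon of the vinyl group, to the nitrile carbon of an N-vinyl nitrile imine, giving an azine. This shift is one of two rival steps of this nitrile imine, and this record does not show it to beat the other, ring closure to a 4H-pyrazole.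

Two questions stay open for this one saddle point. How high does it stand above the reactant, and how does that figure change once the kind of energy, the level of theory or the medium is varied? A barrier needs a stated convention before it means anything. Unless something else is named, barriers are counted from the reactant at its lowest located minimum and given in electronic energy, in the gas phase, at ωB97M-V/def2-TZVP//B3LYP-D3(BJ)/def2-SVP. On that footing, the step faces a barrier that comes to 25.2 kcal/mol in electronic energy above the reactant at its lowest located minimum at ωB97M-V/def2-TZVP//B3LYP-D3(BJ)/def2-SVP in the gas phase.

The kinds of energy now come in turn, beginning from that value. The vibrational corrections enter next, and the calculation arrives at a barrier that comes to 22.7 kcal/mol in electronic energy with zero-point energy above the reactant at its lowest located minimum at ωB97M-V/def2-TZVP//B3LYP-D3(BJ)/def2-SVP in the gas phase. The thermal terms then bring a barrier that comes to 21.7 kcal/mol in enthalpy above the reactant at its lowest located minimum at ωB97M-V/def2-TZVP//B3LYP-D3(BJ)/def2-SVP in the gas phase. Among the free energies, the computed result is a barrier that comes to 24.9 kcal/mol in free energy (harmonic, 1 atm) above the reactant at its lowest located minimum at ωB97M-V/def2-TZVP//B3LYP-D3(BJ)/def2-SVP in the gas phase. Its counterpart with separate handling of the soft vibrations is a barrier that comes to 24.1 kcal/mol in free energy (low modes after Grimme, 1 atm) above the reactant at its lowest located minimum at ωB97M-V/def2-TZVP//B3LYP-D3(BJ)/def2-SVP in the gas phase. The standard state of a free energy for dissolved species is the agreed reference concentration at which each species is taken to be present. On that concentration scale, the harmonic figure becomes a barrier that comes to 24.9 kcal/mol in free energy (harmonic, 1 M) above the reactant at its lowest located minimum at ωB97M-V/def2-TZVP//B3LYP-D3(BJ)/def2-SVP in the gas phase. The figure with the soft vibrations handled apart becomes a barrier that comes to 24.1 kcal/mol in free energy (low modes after Grimme, 1 M) above the reactant at its lowest located minimum at ωB97M-V/def2-TZVP//B3LYP-D3(BJ)/def2-SVP in the gas phase.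

The geometries now stay fixed while the electronic method changes. Keeping the structures of the saddle point and of the minima on both sides as B3LYP-D3(BJ)/def2-SVP gave them, the barrier in electronic energy above the reactant at its lowest located minimum in the gas phase is 25.2 kcal/mol at B3LYP-D3(BJ)/def2-SVP, 27.1 kcal/mol at M06-2X/6-311+G(d,p), 24.7 kcal/mol at PBE0-D3(BJ)/def2-SVP, 25.0 kcal/mol at ωB97X-D/def2-SVP and 25.2 kcal/mol at ωB97M-V/def2-TZVP. Each value can then be set against the one from the level that supplied the geometries. From B3LYP-D3(BJ)/def2-SVP to M06-2X/6-311+G(d,p)//B3LYP-D3(BJ)/def2-SVP the barrier, counted from the reactant at its lowest located minimum, rises by 1.9 kcal/mol; both barriers are in electronic energy in the gas phase. From B3LYP-D3(BJ)/def2-SVP to PBE0-D3(BJ)/def2-SVP//B3LYP-D3(BJ)/def2-SVP the barrier, counted from the reactant at its lowest located minimum, moves by 0.5 kcal/mol: the two values count as about the same; both barriers are in electronic energy in the gas phase. From B3LYP-D3(BJ)/def2-SVP to ωB97X-D/def2-SVP//B3LYP-D3(BJ)/def2-SVP the barrier, counted from the reactant at its lowest located minimum, moves by 0.2 kcal/mol: the two values count as about the same; both barriers are in electronic energy in the gas phase.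

The continuum models come last. Going from the gas phase to a conductor-like polarizable continuum model of acetonitrile at B3LYP-D3(BJ)/def2-SVP, in electronic energy, moves the barrier, counted from the reactant at its lowest located minimum, by 0.8 kcal/mol: the two values count as about the same. Going from the gas phase to the SMD (solvation model based on density) continuum model of acetonitrile at B3LYP-D3(BJ)/def2-SVP, in electronic energy, moves the barrier, counted from the reactant at its lowest located minimum, by 0.5 kcal/mol: the two values count as about the same. Two further models complete the comparison. Going from the gas phase to a conductor-like polarizable continuum model of toluene at B3LYP-D3(BJ)/def2-SVP, in electronic energy, moves the barrier, counted from the reactant at its lowest located minimum, by 0.4 kcal/mol: the two values count as about the same. Going from the gas phase to the SMD (solvation model based on density) continuum model of toluene at B3LYP-D3(BJ)/def2-SVP, in electronic energy, moves the barrier, counted from the reactant at its lowest located minimum, by 0.3 kcal/mol: the two values count as about the same.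

What remains is the far end of the path, the azine `C=C(C)/C=N\N=C\c1cccnc1`. The step shows a reaction energy that comes to -23.5 kcal/mol in electronic energy between the minima at the two ends of the path at B3LYP-D3(BJ)/def2-SVP in the gas phase. The step has a reaction energy that comes to -30.4 kcal/mol in electronic energy between the minima at the two ends of the path at ωB97M-V/def2-TZVP//B3LYP-D3(BJ)/def2-SVP in the gas phase.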